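Two dienes meet the same dienophile, `[CH2:9]=[CH:1]C(=O)C(F)(F)F`. Its alkene carbons are C1 and C9: C1 bears the trifluoromethyl ketone, and C9 is a bare methylene end. The dienes are `[CH2:7]=[CH:6][C:4](=[CH2:3])C#N`, the cyano member, and `[CH2:7]=[CH:6][C:4](=[CH2:3])C`, the methyl member, and they differ in the group on C4 alone. C3 and C7 are the methylene ends of each diene. Two bonds form, C7-C9 and C3-C1, and the product has a ring of six atoms with its double bond between C4 and C6. C4 forms neither new bond, and its group stands next to C3, which forms one. The shape of the approach is endo in both members, with the ketone's carbonyl group s-cis to the C1-C9 double bond.

What should the group on C4 do to the barrier? The forecaster reasoned that a methyl group would donate electron density into the diene and narrow the gap to the empty orbital of the enone. It reasoned that a cyano group would withdraw density and widen that gap. The forecaster also argued that joining C1 to C3 would be the natural orientation for the cyano diene and the less favoured one for the methyl diene. The forecaster concluded that the methyl member should still have the lower barrier by a reduced margin.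

Unless something else is named, an energy here is an electronic energy at ωB97M-V/def2-TZVP on geometries from B3LYP-D3(BJ)/def2-SVP in the gas phase, and a barrier is counted from the separated molecules. On the order of the two barriers, the blind forecast that the methyl member would have the lower barrier holds: the barrier in electronic energy above the separated molecules at ωB97M-V/def2-TZVP//B3LYP-D3(BJ)/def2-SVP in the gas phase for the methyl member, 11.4 kcal/mol, is lower than that for the cyano member, 14.3 kcal/mol. The blind forecast of 2.0 kcal/mol for the gap by which the methyl member would lie below the other, both barriers taken in electronic energy above the separated molecules at ωB97M-V/def2-TZVP//B3LYP-D3(BJ)/def2-SVP in the gas phase, came out 0.9 kcal/mol too small, which counts as a hit.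

How far apart do the two members stand? In the calculation, the barrier in electronic energy above the separated molecules at ωB97M-V/def2-TZVP//B3LYP-D3(BJ)/def2-SVP in the gas phase of the cyano member lies 2.9 kcal/mol above that of the methyl member.

What do the transition states show at the bond nearest the change? The group sits on C4, next to C3, and the bond to ask about is C3-C1. C3-C1 at the transition state of the cyano member, 2.58 Å, is shorter than that bond at the transition state of the methyl member, 2.70 Å.

What of the other new bond? C7-C9 joins the opposite end of the diene to the methylene end of the dienophile. C7-C9 at the transition state of the methyl member, 2.01 Å, is shorter than that bond at the transition state of the cyano member, 2.07 Å.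

How far has each bond come within its own member? Bond orders are Wiberg bond orders in the IAO basis, at B3LYP-D3(BJ)/def2-SVP. At the transition state of the methyl member, C3-C1 is less advanced than C7-C9, and at the transition state of the cyano member, C7-C9 is further along than C3-C1. Across the pair, the mean share of their change in bond order that the two forming bonds have made at the transition state of the methyl member, 32%, and that at the transition state of the cyano member, 32%, are about the same.

How evenly do the two bonds change? The synchronicity at the transition state of the methyl member, 0.50, is smaller than that at the transition state of the cyano member, 0.64. As for the place on the path, the transition state is early in both members.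

Where does each reaction end? The reaction energy in electronic energy between the separate, relaxed molecules of the two sides at ωB97M-V/def2-TZVP//B3LYP-D3(BJ)/def2-SVP in the gas phase for the methyl member, -47.2 kcal/mol, and that for the cyano member, -48.0 kcal/mol, are about the same.

What do the energies give on the functional used for the geometries? The barrier in electronic energy above the separated molecules at B3LYP-D3(BJ)/def2-SVP in the gas phase for the methyl member, 3.0 kcal/mol, is lower than that for the cyano member, 6.3 kcal/mol.

Does the C3-C1 distance at the transition state go along with the barrier here?

In this pair the lower barrier in electronic energy above the separated molecules at ωB97M-V/def2-TZVP//B3LYP-D3(BJ)/def2-SVP in the gas phase goes with the longer C3-C1 distance at the transition state.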